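`c1ccc(-c2cc[n:5]cc2)cc1.C[C:9](=[O:4])[O:3][OH:7]`

Start with N5 of `c1ccc(-c2cc[n:5]cc2)cc1`. It is an atom of a six-membered ring, bonded to two ring carbons and carrying no hydrogen, and the ring carbon across from it bears a phenyl group. In `C[C:9](=[O:4])[O:3][OH:7]`, H7 sits on O7, O7 is bonded to O3, and O3 to C9. C9 carries a methyl group and the doubly bonded O4.

The step as drawn is `c1ccc(-c2cc[n:5]cc2)cc1.C[C:9](=[O:4])[O:3][OH:7]>>c1ccc(-c2cc[n+:5]([O-:7])cc2)cc1.C[C:9]([OH:4])=[O:3]`. The step drawn here, read from left to right, is an oxidation of a pyridine at nitrogen to its N-oxide by a peracid.

Which bonds change? N5-O7 and H7-O4 form, while O7-H7 and O7-O3 break. C9-O4 drops to a single bond and O3-C9 rises to a double bond. The products are `[O-:7][n+:5]1ccc(-c2ccccc2)cc1`, with a positive formal charge on N5 and a negative one on O7, and `C[C:9](=[O:3])[OH:4]`, with the former H7 on O4.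

The saddle point and the minima on both sides were optimised at B3LYP-D3(BJ)/def2-SVP in the gas phase, and every other level here is a single point on those geometries. What barrier and what reaction energy belong to each level? Barriers are counted from the separated molecules; unless something else is named they are given in electronic energy, in the gas phase, at B3LYP-D3(BJ)/def2-SVP. For the geometry's own level, the calculation gives a 12.0 kcal/mol barrier in electronic energy above the separated molecules at B3LYP-D3(BJ)/def2-SVP in the gas phase. The step as a whole comes with a -26.2 kcal/mol reaction energy in electronic energy between the separate, relaxed molecules of the two sides at B3LYP-D3(BJ)/def2-SVP in the gas phase.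

What happens on a change of basis set? The next level is B3LYP-D3(BJ)/6-31G(d). This single point yields an 11.7 kcal/mol barrier in electronic energy above the separated molecules at B3LYP-D3(BJ)/6-31G(d)//B3LYP-D3(BJ)/def2-SVP in the gas phase. For the whole step it yields a -23.0 kcal/mol reaction energy in electronic energy between the separate, relaxed molecules of the two sides at B3LYP-D3(BJ)/6-31G(d)//B3LYP-D3(BJ)/def2-SVP in the gas phase. How far apart do these two barriers stand? In electronic energy in the gas phase, the change from B3LYP-D3(BJ)/def2-SVP to B3LYP-D3(BJ)/6-31G(d)//B3LYP-D3(BJ)/def2-SVP moves the barrier, counted from the separated molecules, by 0.3 kcal/mol, which counts as about the same.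

The remaining level differs in both functional and basis set. What does this single point say about the saddle point? It places the step at a 23.9 kcal/mol barrier in electronic energy above the separated molecules at M06-2X/6-311+G(d,p)//B3LYP-D3(BJ)/def2-SVP in the gas phase. Between the two sides it has a -24.7 kcal/mol reaction energy in electronic energy between the separate, relaxed molecules of the two sides at M06-2X/6-311+G(d,p)//B3LYP-D3(BJ)/def2-SVP in the gas phase. And the distance from the geometry's own level? In electronic energy in the gas phase, the change from B3LYP-D3(BJ)/def2-SVP to M06-2X/6-311+G(d,p)//B3LYP-D3(BJ)/def2-SVP raises the barrier, counted from the separated molecules, by 11.9 kcal/mol.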